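`C/[N:5]=[N+:1](\C)[N-:7]C(=O)C(F)(F)F.C[CH:8]=[CH2:2]>>C[N:5]1[N:1](C)[N:7](C(=O)C(F)(F)F)[C@@H:8](C)[CH2:2]1`

`COC(=O)C[N-:7]/[N+:1](C)=[N:5]/C.C[CH:8]=[CH2:2]>>COC(=O)C[N:7]1[N:1](C)[N:5](C)[CH2:2][C@@H:8]1C`

As drawn, from left to right, either reaction is a 1,3-dipolar cycloaddition of an azimine to an alkene.

The single change between the two structures lies on N7, the terminal nitrogen of the azimine that bears the negative formal charge. In the trifluoroacetyl member N7 carries a trifluoroacetyl group, with its carbonyl carbon bonded directly to N7 and to a trifluoromethyl group. In the (methoxycarbonyl)methyl member N7 carries a methylene unit bonded to a methyl ester group. Everything else is shared. The azimine is a chain of three nitrogens: N5, at one end, bears a methyl group and is double-bonded to N1; N1 bears a methyl group and the positive formal charge, and is singly bonded to N7. The partner in both reactions is propene, whose C8 bears a methyl group and whose C2 is the terminal methylene carbon. Two bonds form, N5-C2 and N7-C8, and the changed group therefore sits on an atom that gains a bond. N5-N1 drops to a single bond, and C2-C8 drops to a single bond. No connection between atoms is lost. Each product is a neutral saturated ring of five atoms, N5, N1, N7, C8 and C2, with methyl groups on N5, N1 and C8 and the varied group on N7.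

The kind of energy and the medium stay the same throughout: electronic energy, in the gas phase; for either member a barrier is the height above the separated molecules; which barrier is the lower is said only for gaps over 1.0 kcal/mol; the energies at both levels rest on the geometries optimised at B3LYP-D3(BJ)/def2-SVP.

At B3LYP-D3(BJ)/def2-SVP, the trifluoroacetyl member has a barrier of 4.5 kcal/mol and the (methoxycarbonyl)methyl member one of 19.5 kcal/mol; the gap is 15.0 kcal/mol, and the lower barrier is the trifluoroacetyl member's.

The trifluoroacetyl member comes to a barrier of 12.6 kcal/mol at ωB97M-V/def2-TZVP, the (methoxycarbonyl)methyl member to one of 25.4 kcal/mol; the trifluoroacetyl member's is the lower by 12.8 kcal/mol.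

Set against B3LYP-D3(BJ)/def2-SVP, ωB97M-V/def2-TZVP moves the trifluoroacetyl member's barrier by +8.1 kcal/mol and the (methoxycarbonyl)methyl member's by +5.9 kcal/mol; the (methoxycarbonyl)methyl member's barrier less the trifluoroacetyl member's makes a gap of +15.0 kcal/mol before the change and of +12.8 kcal/mol after, a move of 2.2 kcal/mol.

For the 192 pairs counted in this class, which 165 reactions make up, a barrier's move has a median size of 7.7 kcal/mol, a gap's move one of 0.8 kcal/mol, and eight of ten gaps move by no more than 1.4 kcal/mol; counted over the 120 pairs whose gap is called at B3LYP-D3(BJ)/def2-SVP: the same order at ωB97M-V/def2-TZVP in 94, the other order in none, too close to call in 26; the count takes in this pair too.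

For a further pair of this class, the gap at ωB97M-V/def2-TZVP is usually found within 1.4 kcal/mol of the gap at B3LYP-D3(BJ)/def2-SVP; a barrier by itself moves by 7.7 kcal/mol in the median, at least twice as far as a gap (0.8 kcal/mol); what is counted is what the change of level does to a pair's gap, not the error of either level.

Here the gap moves by 2.2 kcal/mol, which is beyond the allowance of 1.4 kcal/mol; the order of the two holds, with the trifluoroacetyl member the lower at B3LYP-D3(BJ)/def2-SVP as at ωB97M-V/def2-TZVP.

How often such an estimate holds was counted on some computed cases of the class; for further cases it may hold less often.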